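Let's begin with what the forecaster could see, and what not. It had the structures, the bonds that change, the level and the medium; it had no number from the calculation. You now get the same view of the step: `C[Si](C)(C)c1ccc[n:9][c:7]1[N:2]=[N+:3]=[N-:5]>>C[Si](C)(C)c1ccc[n:9]2[c:7]1[n:2][n:3][n:5]2`. As drawn, from left to right, this step is an azide-tetrazole ring closure.

What can you read off before any computing? The left-hand molecule has one six-membered ring. The right-hand molecule has two rings, a six-membered one and a five-membered one, and they share a bond. On the left, C7 carries the chain of N2, N3 and N5, and C7 is also bonded to the ring nitrogen N9. The other ring neighbour of C7 carries the trimethylsilyl group. N9-N5 forms, so the end of the chain closes onto the ring nitrogen. No bond breaks.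

So what did the forecaster make of this? The forecaster reasoned that N9 would be a moderate nucleophile attacking through its lone pair. It thought the end of the azide would be only a weak electrophile. The forecaster expected the chain to need a substantial bend, and it expected the ring to give up part of its delocalization. The trimethylsilyl group was expected to have a small net influence on the barrier. The forecaster inferred a single figure for the barrier from these demands. How far along should the new bond be at the top? The forecaster expected N9-N5 to be still long there, because the azide would have to bend before overlap became effective. It guessed a single figure for that distance as well. The forecaster judged the transition state to be central, with the azide partly bent and the new bond partly formed.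

Now let's turn to the calculation. It locates a saddle point with a single imaginary frequency of 261i cm-1, and the path has a single stage. One convention comes next: energies are given in electronic energy at ωB97M-V/def2-TZVP//B3LYP-D3(BJ)/def2-SVP in the gas phase, unless something else is named, and a barrier is counted from the reactant at its lowest located minimum.

Start with the two ends of the step, where you get a reaction energy in electronic energy between the separate, relaxed molecules of the two sides at ωB97M-V/def2-TZVP//B3LYP-D3(BJ)/def2-SVP in the gas phase that comes to -6.6 kcal/mol. And how high is the climb between them? On the geometries optimised at B3LYP-D3(BJ)/def2-SVP, the saddle point's and those of the minima on both sides, the barrier in electronic energy above the reactant at its lowest located minimum in the gas phase comes to 19.1 kcal/mol at B3LYP-D3(BJ)/def2-SVP, 20.1 kcal/mol at M06-2X/6-31G(d), 19.4 kcal/mol at PBE0-D3(BJ)/def2-SVP, 19.0 kcal/mol at PBE0-D3(BJ)/def2-TZVP and 19.1 kcal/mol at ωB97M-V/def2-TZVP. The blind forecast of 22.0 kcal/mol for the barrier in electronic energy above the reactant at its lowest located minimum at ωB97M-V/def2-TZVP//B3LYP-D3(BJ)/def2-SVP in the gas phase came out 2.9 kcal/mol too high.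

Does a surrounding medium move that barrier? Here is one answer: going from the gas phase to the SMD (solvation model based on density) continuum model of acetonitrile at B3LYP-D3(BJ)/def2-SVP, in electronic energy, lowers the barrier, counted from the reactant at its lowest located minimum, by 1.4 kcal/mol. Here is a second answer: going from the gas phase to a conductor-like polarizable continuum model of acetonitrile at B3LYP-D3(BJ)/def2-SVP, in electronic energy, moves the barrier, counted from the reactant at its lowest located minimum, by 0.7 kcal/mol, which counts as about the same.

Next comes the new bond itself. Look at the finished ring, where the calculation has an N9-N5 distance of 1.35 Å at the product end of the path. Now walk back along the path to the saddle point, whose structure has an N9-N5 distance of 2.01 Å at the transition state. The forecast of 1.95 Å for N9-N5 came out 0.06 Å too short, which counts as a hit.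

Distances tell you only part of the story, so we need two more measures, and here is what they mean: by bond order is meant the Wiberg bond order in the IAO basis, by charge the IAO charge, at B3LYP-D3(BJ)/def2-SVP. What happens on the two atoms of the new bond? The reactant end of the path has N9 with a charge of -0.32 e at the reactant end of the path and N5 with a charge of -0.13 e. The saddle point has N9 with a charge of -0.19 e at the transition state and N5 with a charge of -0.07 e.

How far have the bonds come at that point? The three bonds in play carry a bond order of 0.42 for N9-N5, a bond order of 1.16 for C7-N2 and a bond order of 2.11 for N3-N5. N9-N5 has made 34% of its change in bond order.

And the look of the transition state? The blind forecast that the transition state would be central does not hold: this is an early transition state.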